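In `Brc1ccc([C:9]2=[CH:4][CH:2]=[CH:6][CH2:5][S:8]2)cc1` a six-membered ring holds one sulfur atom, S8, with two carbon neighbours. One is C5, a saturated methylene carbon. The other is C9, which carries the bromophenyl group and stands in a double bond to C4. C2 and C6 share the other double bond of the ring.

What must change to reach `Brc1ccc([C:9](/[CH:4]=[CH:2]\[CH:6]=[CH2:5])=[S:8])cc1`? There S8 stands on C9 alone, doubly bonded, and C5 is the methylene end of an open chain. S8-C5 breaks. S8-C9, C5-C6 and C2-C4 each rise to a double bond. C6-C2 and C4-C9 each drop to a single bond. The bromophenyl group stays on C9. As drawn, from left to right, this step is a six-electron ring opening of a 2H-thiopyran, in which the bond from sulfur to the saturated ring carbon breaks, to an open-chain thiocarbonyl compound with a cis middle double bond.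

Where do the structures come from? The saddle point and the minima on both sides were optimised at B3LYP-D3(BJ)/def2-SVP in the gas phase. Every other level here is a single point on those structures.

How high is this saddle point? Barriers are counted from the reactant at its lowest located minimum; unless something else is named they are given in electronic energy, in the gas phase, at B3LYP-D3(BJ)/def2-SVP. The calculation arrives at a 25.7 kcal/mol barrier above the reactant at its lowest located minimum, in electronic energy at B3LYP-D3(BJ)/def2-SVP in the gas phase.

What barrier does each other level give for this step? The first single point comes to a 25.6 kcal/mol barrier above the reactant at its lowest located minimum, in electronic energy at B3LYP/6-31G(d)//B3LYP-D3(BJ)/def2-SVP in the gas phase. The next single point comes to a 31.3 kcal/mol barrier above the reactant at its lowest located minimum, in electronic energy at PBE0-D3(BJ)/def2-TZVP//B3LYP-D3(BJ)/def2-SVP in the gas phase.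

What separates the ring from the open chain? The optimised minima carry a 13.9 kcal/mol reaction energy between the reactant and the product, each at its lowest located minimum, in electronic energy at B3LYP-D3(BJ)/def2-SVP in the gas phase. The first single point comes to an 11.9 kcal/mol reaction energy between the reactant and the product, each at its lowest located minimum, in electronic energy at B3LYP/6-31G(d)//B3LYP-D3(BJ)/def2-SVP in the gas phase. The next one comes to a 20.1 kcal/mol reaction energy between the reactant and the product, each at its lowest located minimum, in electronic energy at PBE0-D3(BJ)/def2-TZVP//B3LYP-D3(BJ)/def2-SVP in the gas phase.

How far does each barrier stand from the one at the geometry's own level? For the first single point, in electronic energy in the gas phase, the change from B3LYP-D3(BJ)/def2-SVP to B3LYP/6-31G(d)//B3LYP-D3(BJ)/def2-SVP moves the barrier, counted from the reactant at its lowest located minimum, by 0.1 kcal/mol, which counts as about the same. For the next, in electronic energy in the gas phase, the change from B3LYP-D3(BJ)/def2-SVP to PBE0-D3(BJ)/def2-TZVP//B3LYP-D3(BJ)/def2-SVP raises the barrier, counted from the reactant at its lowest located minimum, by 5.6 kcal/mol.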